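Question: for the step `C[C@H:8]1[CH:4]=[C:9](c2ccccc2Cl)[CH2:7][N:6]=[N:2]1>>C/[CH:8]=[CH:4]/[C:9](c1ccccc1Cl)=[CH2:7].[N:6]#[N:2]`, how high is the barrier, how long are the breaking bonds at the transition state, and what does that transition state look like?

A forecaster working blind would have the structures, the bonds that change, the level and the medium, and it would have no number of the calculation. As drawn, from left to right, this step is a retro-Diels-Alder loss of dinitrogen from a 3,6-dihydropyridazine to a diene.

The drawn reactant is a six-membered ring with two adjacent nitrogens. In it, N2 is bonded to C8, which carries the methyl group, and C8 is joined through C4 to C9, which carries the chlorophenyl group. C7 is a methylene between C9 and N6, and the ring has its double bonds at C4-C9 and N6-N2. The bonds C8-N2 and C7-N6 break. N2 and N6 leave as dinitrogen, with N6-N2 rising to a triple bond, and C8, C4, C9 and C7 remain as the diene, where C8-C4 and C9-C7 rise to double bonds and C4-C9 drops to a single bond.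

The forecaster reasoned that the methyl group on C8 should stabilise partial radical or cationic character as C8-N2 lengthened. It reasoned that the aryl group on C9 should lend some delocalization to the C7 end and keep the two elongations close, but its premise is probably mistaken, since radical or cationic character at C7 would spread to C4 and not into a group on the middle carbon of that allyl unit. The forecaster expected C8-N2 to be slightly the longer of the two at the transition state. The forecaster thought that the favourable thermodynamics should pull the transition state toward the reactant side, but it still judged that the geometry would be central. The forecaster expected the formation of dinitrogen to lower the cost of the step, and it expected the methyl and aryl groups to lower that cost further, mistakenly placing both at the terminal carbons when the aryl group is on the inner carbon C9.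

Now to the calculation, with the bond at the methyl-bearing carbon. The optimised structures have C8-N2 at 1.52 Å at the reactant end of the path and C8-N2 at 1.88 Å at the transition state. The forecast of 2.14 Å for C8-N2 came out 0.26 Å too long.

On the methylene side the optimised structures have C7-N6 at 1.50 Å at the reactant end of the path and C7-N6 at 1.77 Å at the transition state. The forecast of 2.03 Å for C7-N6 came out 0.26 Å too long.

How far have the bonds come? By bond order is meant the Wiberg bond order in the IAO basis, by charge the IAO charge, at B3LYP-D3(BJ)/def2-SVP. The two breaking bonds show a C8-N2 bond order of 0.54 at the transition state and a C7-N6 bond order of 0.64. The carbon chain shows a C8-C4 bond order of 1.29, a C9-C7 bond order of 1.23 and a C4-C9 bond order of 1.52, and the departing nitrogens show an N6-N2 bond order of 2.34. Along the path the bonds change in one stage. C8-N2 has made 42% of its change in bond order at the transition state, and C7-N6 has made 34% of its change in bond order. The two breaking bonds have made 38% of their change in bond order on average, and the calculation gives a synchronicity of 0.90 at the transition state. As for the look of the saddle point, the blind forecast that the transition state would be central does not hold: the transition state is early.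

The energies remain. For these, the level is M06-2X/def2-TZVP//B3LYP-D3(BJ)/def2-SVP in the gas phase and the energies are given in free energy (low modes after Grimme, 1 atm), unless something else is named; a barrier is counted from the minimum at the reactant end of the path. The step as a whole comes with a -43.0 kcal/mol reaction energy in free energy (low modes after Grimme, 1 atm) between the minima at the two ends of the path at M06-2X/def2-TZVP//B3LYP-D3(BJ)/def2-SVP in the gas phase. Keeping the structures of the saddle point and of the minima on both sides as B3LYP-D3(BJ)/def2-SVP gave them, the barrier in free energy (low modes after Grimme, 1 atm) above the minimum at the reactant end of the path in the gas phase is 6.9 kcal/mol at B3LYP-D3(BJ)/def2-SVP, 6.0 kcal/mol at B3LYP-D3(BJ)/6-31G(d), 9.0 kcal/mol at M06-2X/6-311+G(d,p), 10.1 kcal/mol at ωB97M-V/def2-TZVP and 8.9 kcal/mol at M06-2X/def2-TZVP. The blind forecast of 27.0 kcal/mol for the barrier in free energy (low modes after Grimme, 1 atm) above the minimum at the reactant end of the path at M06-2X/def2-TZVP//B3LYP-D3(BJ)/def2-SVP in the gas phase came out 18.1 kcal/mol too high.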